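Two groups stand out on the ring, a silyl group and, on the neighbouring carbon, a methyl carbonate group, in the reaction as drawn: `COC(=O)O[C:5]1=[CH:9][CH:1]=[CH:7][C@H:6]1[SiH3:4]>>COC(=O)O[C:5]1=[CH:6][C@H:7]([SiH3:4])[CH:1]=[CH:9]1`. As drawn, from left to right, this step is a [1,5]-sigmatropic shift of a silyl group around a cyclopentadiene ring. The reactant has a five-membered carbon ring, running C5, C9, C1, C7, C6 and back to C5, with two double bonds, one between C5 and C9 and one between C1 and C7. C6 is the one saturated ring carbon. It bears a hydrogen and the silyl group, whose silicon, Si4, carries three hydrogens of its own. C5 bears no hydrogen: its substituent is an oxygen, and that oxygen is joined to a carbonyl carbon that also holds a methoxy group. C9, C1 and C7 each bear one hydrogen and nothing else. C6 has two ring neighbours, C5 with the carbonate and C7 with its lone hydrogen. Si4-C6 breaks and Si4-C7 forms, and the silicon stays on the same ring throughout. Around the ring, C6-C5 rises to a double bond and C1-C9 rises to a double bond, while C7-C1 drops to a single bond and C9-C5 drops to a single bond. In the product, C7 is the saturated ring carbon and bears a hydrogen and the silyl group, and C6 bears a single hydrogen. One ring carbon, C6, now stands between the carbonate on C5 and the silyl group on C7. Geometries from B3LYP-D3(BJ)/def2-SVP; on them electronic energies in the gas phase, barriers from the reactant at its lowest located minimum. Between M06-2X/def2-TZVP and ωB97M-V/def2-TZVP this step's barrier moves by +1.0 kcal/mol: from 12.5 kcal/mol to 13.5 kcal/mol. That move has a median of +1.0 kcal/mol in its class (212 steps computed alike) and runs from +0.7 kcal/mol to +1.1 kcal/mol in eight of ten: this step lies inside that span. What to allow for on a next step of this class computed alike: 0.3 kcal/mol around the barrier at M06-2X/def2-TZVP with the class's median added, as in eight of ten or more of these steps. On this step itself 12.5 kcal/mol with the median added gives 13.5 kcal/mol, 0.0 kcal/mol from the 13.5 kcal/mol at ωB97M-V/def2-TZVP: within that allowance.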